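`CC(C)C[N+:8](=[CH2:9])[C-:3](C#N)[C:7](C)=[O:6]`

Start at the reacting atoms of the left-hand structure. C9 is a methylene end, drawn double to N8, and N8 carries the formal positive charge and an isobutyl group. N8 is bonded to C3, which carries the formal negative charge and the cyano group. C3 is bonded in turn to C7, the carbonyl carbon of an acetyl group: C7 bears a methyl group and O6, drawn double to it. So C9 and O6 stand at the two ends of a chain of five atoms: C9, N8, C3, C7, O6.

The step as drawn is `CC(C)C[N+:8](=[CH2:9])[C-:3](C#N)[C:7](C)=[O:6]>>CC(C)C[N:8]1[CH2:9][O:6][C:7](C)=[C:3]1C#N`. The step drawn here, read from left to right, is a ring closure of an acyl azomethine ylide to a 4-oxazoline.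

Which bonds change on the way across? C9-O6 forms and closes the chain into a ring of five atoms. C3-C7 rises to a double bond, C7-O6 drops to a single bond, and N8-C9 drops to a single bond. The right-hand structure carries no formal charges, the cyano group stays on C3 and the methyl group stays on C7.

What does this change cost in energy? The saddle point of the ring closure and the minima on both sides were optimised at B3LYP-D3(BJ)/def2-SVP, and each further level is a single point on those optimised structures. Unless the sentence names something else, read every energy as electronic energy at B3LYP-D3(BJ)/def2-SVP in the gas phase and every barrier as measured from the reactant at its lowest located minimum.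

What stands between the ylide and the saddle point? The ring closure meets a 10.5 kcal/mol barrier above the reactant at its lowest located minimum, in electronic energy at B3LYP-D3(BJ)/def2-SVP in the gas phase. And where does the product lie against the ylide? The step as a whole comes out with a -1.8 kcal/mol reaction energy between the reactant and the product, each at its lowest located minimum, in electronic energy at B3LYP-D3(BJ)/def2-SVP in the gas phase.

How far does the barrier depend on the level, with the structures left as they are? One further set of single points gives a 9.3 kcal/mol barrier above the reactant at its lowest located minimum, in electronic energy at PBE0-D3(BJ)/def2-SVP//B3LYP-D3(BJ)/def2-SVP in the gas phase. For the step as a whole they yield a -6.1 kcal/mol reaction energy between the reactant and the product, each at its lowest located minimum, in electronic energy at PBE0-D3(BJ)/def2-SVP//B3LYP-D3(BJ)/def2-SVP in the gas phase. Set against B3LYP-D3(BJ)/def2-SVP, PBE0-D3(BJ)/def2-SVP//B3LYP-D3(BJ)/def2-SVP lowers the barrier, counted from the reactant at its lowest located minimum, by 1.2 kcal/mol; both barriers are in electronic energy in the gas phase.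

What does the last level make of the same saddle point? The single points return an 11.8 kcal/mol barrier above the reactant at its lowest located minimum, in electronic energy at M06-2X/def2-TZVP//B3LYP-D3(BJ)/def2-SVP in the gas phase. Across the whole step the calculation has a -5.8 kcal/mol reaction energy between the reactant and the product, each at its lowest located minimum, in electronic energy at M06-2X/def2-TZVP//B3LYP-D3(BJ)/def2-SVP in the gas phase. Set against B3LYP-D3(BJ)/def2-SVP, M06-2X/def2-TZVP//B3LYP-D3(BJ)/def2-SVP raises the barrier, counted from the reactant at its lowest located minimum, by 1.3 kcal/mol; both barriers are in electronic energy in the gas phase.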